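Look at what is drawn around the reacting atoms in this reaction: `C[C:3]1=[C:5](c2ccccc2)[C@:7]2(Cl)[C:10](=O)[O:8][C@H:9]1[CH:6]=[CH:1]2>>O=[C:10]=[O:8].C[c:3]1[cH:9][cH:6][cH:1][c:7](Cl)[c:5]1-c1ccccc1`. The step drawn here, read from left to right, is a retro-Diels-Alder loss of carbon dioxide from the bicyclic adduct of a 2-pyrone and an alkyne.

What sits on C7? A chlorine, and beside it three ring neighbours: C10, C1 and C5. What sits on C9? One hydrogen, with O8, C6 and C3 as its neighbours. These two carbons are the bridgeheads of the reactant, and three bridges of two atoms each run between them: C10 with O8, C1 with C6, and C5 with C3. Next to the bridgeheads you find a phenyl group on C5 and a methyl group on C3, while C1 and C6 each carry one hydrogen. C10 bears a doubly bonded oxygen and is joined to O8, and that bridge is a cyclic ester.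

What is gone on the product side? Two bonds break, C7-C10 and C9-O8, and the ester bridge is lost from the ring system. Which bonds are new? No pair of atoms that stood apart in the reactant is joined in the products. O8-C10 rises to a double bond, and C10 with its two oxygens is now carbon dioxide, `O=C=O`. The other product, `C[c:3]1[cH:9][cH:6][cH:1][c:7](Cl)[c:5]1-c1ccccc1`, is a biaryl: C1, C3, C5, C6, C7 and C9 now form one benzene ring, and its second ring is the phenyl group on C5. C1-C6 and C5-C3 are drawn as the double bonds of the reactant, C7-C1, C7-C5, C6-C9 and C9-C3 as single bonds, and on the product side these are bonds of that benzene ring.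

Each reaction energy is taken between the separate, relaxed molecules of the two sides; all energies are electronic energies in the gas phase; the geometries come from B3LYP-D3(BJ)/def2-SVP and stay the same at both levels. From B3LYP/def2-SVP to B3LYP-D3(BJ)/def2-SVP this step's reaction energy goes from -54.8 kcal/mol to -48.5 kcal/mol: a shift of +6.3 kcal/mol. In this class, with 367 steps counted, the same change of level shifts the reaction energy by +5.7 kcal/mol in the median, by +5.4 kcal/mol to +6.4 kcal/mol in eight of ten; among those counted, this step lies inside that span. Given a further step of the class, its reaction energy at B3LYP/def2-SVP plus 5.7 kcal/mol stands for the one at B3LYP-D3(BJ)/def2-SVP, give or take 0.7 kcal/mol (how far that span reaches from its median); it is the shift's spread that the margin measures: how near either level comes to the true value is another matter. On this step: -54.8 kcal/mol plus 5.7 kcal/mol gives -49.1 kcal/mol, against -48.5 kcal/mol at B3LYP-D3(BJ)/def2-SVP; the difference, 0.6 kcal/mol, is inside the margin.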